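Student: When people quote "the barrier" of a step, which number do they mean, given that one saddle point seems to have several?

Tutor: Begin with the ring of atoms in which the bonds change, and keep the structures in front of you: `CC[N+:9](=[CH2:4])[O-:3].C[C:2](C)=[CH:5]C(F)F>>CC[N:9]1[CH2:4][C:2](C)(C)[C@@H:5](C(F)F)[O:3]1`. The ring holds five atoms: C4, N9 and O3 from the molecule on the left, C2 and C5 from the molecule on the right. On the left, N9 carries an ethyl group and a positive charge, is double-bonded to the methylene carbon C4, and holds O3, which bears the negative charge. On the right, C2 carries two methyl groups and C5 carries a hydrogen and the difluoromethyl group, with a double bond between these two carbons. Two bonds form, C4-C2 and O3-C5. C4-N9 drops to a single bond, and C2-C5 drops to a single bond. The transition state has the exo shape. The step drawn here, read from left to right, is a 1,3-dipolar cycloaddition of a nitrone to an alkene.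

Now the questions. How high does the saddle point stand above the two separated molecules? What happens to that height when the kind of energy changes, when the level of theory changes, and when a solvent surrounds the molecules? And where does the step end?

The setting, unless another is named: electronic energy, ωB97M-V/def2-TZVP//B3LYP-D3(BJ)/def2-SVP, the gas phase, with a barrier measured from the separated molecules. Counted that way, the step has a barrier of 13.7 kcal/mol in electronic energy above the separated molecules at ωB97M-V/def2-TZVP//B3LYP-D3(BJ)/def2-SVP in the gas phase.

Now walk through the kinds of energy, one at a time, on the same saddle point. Zero-point energy is the next term to bring in, and with it the calculation has a barrier of 15.3 kcal/mol in electronic energy with zero-point energy above the separated molecules at ωB97M-V/def2-TZVP//B3LYP-D3(BJ)/def2-SVP in the gas phase. Next comes a barrier of 14.5 kcal/mol in enthalpy above the separated molecules at ωB97M-V/def2-TZVP//B3LYP-D3(BJ)/def2-SVP in the gas phase.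

The free energy of activation is the difference in Gibbs energy between the saddle point and the separated molecules, at a stated temperature and standard state.

Its plainest form here is a barrier of 29.2 kcal/mol in free energy (harmonic, 1 atm) above the separated molecules at ωB97M-V/def2-TZVP//B3LYP-D3(BJ)/def2-SVP in the gas phase. Handling the low modes after Grimme brings a barrier of 29.4 kcal/mol in free energy (low modes after Grimme, 1 atm) above the separated molecules at ωB97M-V/def2-TZVP//B3LYP-D3(BJ)/def2-SVP in the gas phase. Now take the other standard state, with harmonic modes again, and the figure is a barrier of 27.3 kcal/mol in free energy (harmonic, 1 M) above the separated molecules at ωB97M-V/def2-TZVP//B3LYP-D3(BJ)/def2-SVP in the gas phase. With the low modes after Grimme, that standard state gives a barrier of 27.5 kcal/mol in free energy (low modes after Grimme, 1 M) above the separated molecules at ωB97M-V/def2-TZVP//B3LYP-D3(BJ)/def2-SVP in the gas phase.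

Now hold the geometries still and ask what other levels say about the same structures. With the saddle point and the minima on both sides kept as optimised at B3LYP-D3(BJ)/def2-SVP, the barrier in electronic energy above the separated molecules in the gas phase comes to 7.3 kcal/mol at B3LYP-D3(BJ)/def2-SVP, 16.3 kcal/mol at B3LYP/6-31G(d), 12.0 kcal/mol at M06-2X/6-311+G(d,p), 13.4 kcal/mol at ωB97X-D/6-311+G(d,p) and 13.7 kcal/mol at ωB97M-V/def2-TZVP. Each can be set beside the level that made the geometry. Set against B3LYP-D3(BJ)/def2-SVP, B3LYP/6-31G(d)//B3LYP-D3(BJ)/def2-SVP raises the barrier, counted from the separated molecules, by 9.0 kcal/mol; both barriers are in electronic energy in the gas phase. Set against B3LYP-D3(BJ)/def2-SVP, M06-2X/6-311+G(d,p)//B3LYP-D3(BJ)/def2-SVP raises the barrier, counted from the separated molecules, by 4.7 kcal/mol; both barriers are in electronic energy in the gas phase. Set against B3LYP-D3(BJ)/def2-SVP, ωB97X-D/6-311+G(d,p)//B3LYP-D3(BJ)/def2-SVP raises the barrier, counted from the separated molecules, by 6.1 kcal/mol; both barriers are in electronic energy in the gas phase.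

Last comes a surrounding continuum, with one solvent and then another, each in two models. At B3LYP-D3(BJ)/def2-SVP, in electronic energy, a conductor-like polarizable continuum model of toluene in place of the gas phase raises the barrier, counted from the separated molecules, by 2.0 kcal/mol. At B3LYP-D3(BJ)/def2-SVP, in electronic energy, the SMD (solvation model based on density) continuum model of toluene in place of the gas phase raises the barrier, counted from the separated molecules, by 2.2 kcal/mol. At B3LYP-D3(BJ)/def2-SVP, in electronic energy, a conductor-like polarizable continuum model of acetonitrile in place of the gas phase raises the barrier, counted from the separated molecules, by 3.6 kcal/mol. At B3LYP-D3(BJ)/def2-SVP, in electronic energy, the SMD (solvation model based on density) continuum model of acetonitrile in place of the gas phase raises the barrier, counted from the separated molecules, by 3.1 kcal/mol.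

Where does the step lead? The path closes with a -27.2 kcal/mol reaction energy in electronic energy between the minima at the two ends of the path at ωB97M-V/def2-TZVP//B3LYP-D3(BJ)/def2-SVP in the gas phase. The geometry's level reports a -20.8 kcal/mol reaction energy in electronic energy between the minima at the two ends of the path at B3LYP-D3(BJ)/def2-SVP in the gas phase.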